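`CC(C)[N:6]=[N+:5]=[N-:2].C/[CH:1]=[CH:8]\OC(F)(F)F`

Two new bonds have to be made in this step, N6-C8 and N2-C1. Nothing breaks outright as drawn; instead, N6-N5 drops to a single bond and C8-C1 drops to a single bond. Write the reaction on the board and you have all of this in front of you: `CC(C)[N:6]=[N+:5]=[N-:2].C/[CH:1]=[CH:8]\OC(F)(F)F>>CC(C)[N:6]1[N:5]=[N:2][C@@H:1](C)[C@H:8]1OC(F)(F)F`.

Take the azide, `CC(C)[N:6]=[N+:5]=[N-:2]`. Its three nitrogens form a chain: N6 carries the isopropyl group, N5 stands in the middle with the formal positive charge, and N2 sits at the end of the chain with the formal negative charge. Now the alkene, `C/[CH:1]=[CH:8]\OC(F)(F)F`. C1 carries the methyl group, and C8 carries the oxygen of the trifluoromethoxy group.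

Read the labels across the arrow. N6, the nitrogen with the isopropyl group, bonds to C8, the carbon with the oxygen. N2, the end of the chain, bonds to C1, the carbon with the methyl group. You can see the result in the product, `CC(C)[N:6]1[N:5]=[N:2][C@@H:1](C)[C@H:8]1OC(F)(F)F`, whose ring has five atoms: three nitrogens in a row and two carbons. N5 stays bonded to both N6 and N2, so the nitrogen chain remains intact inside the ring. Both ring carbons are drawn as stereocentres. As drawn, from left to right, this step is a 1,3-dipolar cycloaddition of an azide to an alkene.

So much for the drawing. Now you walk along the path, from the azide and the alkene toward the ring, and you need the terms for that walk. The setting, unless another is named: electronic energy, B3LYP-D3(BJ)/def2-SVP, the gas phase, with a barrier measured from the complex of the two partners. The bond orders are of Wiberg's kind, in the IAO basis.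

Keep your eye on the two pairs of atoms that must join, N6 with C8 and N2 with C1. 3% of the way along the stretch of the path in which the bonds change, the electronic energy at B3LYP-D3(BJ)/def2-SVP in the gas phase lies 10.8 kcal/mol above the complex of the two partners; N6-C8 measures 2.48 Å (bond order 0.06), N2-C1 measures 2.56 Å (0.06).

Where does the transition state lie? The transition state is reached at 41% of the stretch of the path in which the bonds change. How high is that point? The calculation finds a 20.7 kcal/mol barrier at B3LYP-D3(BJ)/def2-SVP in the gas phase, in electronic energy, above the complex of the two partners. Beside it stands a 25.1 kcal/mol barrier at ωB97M-V/def2-TZVP//B3LYP-D3(BJ)/def2-SVP in the gas phase, in electronic energy, above the complex of the two partners.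

How far have the bond changes come at that point? Judged by how far the bond changes have come at the transition state, 35% on average (under 40% early, over 60% late), the transition state is early; the per cent of the stretch says where it lies on the way, which is another measure. The path has a single stage.

Now return to N6-C8 and N2-C1, and read their lengths and bond orders once more. 74% of the way along the stretch of the path in which the bonds change, the electronic energy at B3LYP-D3(BJ)/def2-SVP in the gas phase lies 5.6 kcal/mol above the complex of the two partners; N6-C8 measures 1.84 Å (bond order 0.71), N2-C1 measures 1.72 Å (0.81).

From the point at 74% of that stretch the energy has 31.0 kcal/mol yet to fall to the minimum at the product end of the path. For the whole step, the calculation gives a -25.4 kcal/mol reaction energy at B3LYP-D3(BJ)/def2-SVP in the gas phase, in electronic energy, between the minima at the two ends of the path.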